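`C[C:1]#[N+:5][CH2-:9].c1csc([C:8]#[CH:3])c1`

Groups on the reacting atoms: C1 carries a methyl group and is triple-bonded to N5, which holds the formal positive charge. The other neighbour of N5 is C9, a methylene end with the formal negative charge. On the other partner, C3 is the terminal alkyne carbon with its hydrogen, and C8 bears the thiophene ring. The reaction as drawn: `C[C:1]#[N+:5][CH2-:9].c1csc([C:8]#[CH:3])c1>>C[C:1]1=[N:5][CH2:9][C:8](c2cccs2)=[CH:3]1`. The step drawn here, read from left to right, is a 1,3-dipolar cycloaddition of a nitrile ylide to an alkyne. Two bonds form, C1-C3 and C9-C8. The product holds a five-membered ring with one carbon-nitrogen double bond and one carbon-carbon double bond, and the thiophene stays on it.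

What would a forecaster make of this from the structures alone? The forecaster reasoned that a high-lying, poorly stabilised ylide should add to the alkyne readily. The forecaster thought the thiophene would lower the empty orbital of the alkyne somewhat. It also thought the thiophene on C8 would cost a little and that the methyl on C1 would hardly matter. The forecaster expected the step to run downhill. The forecaster reasoned that two pi bonds would be traded for two sigma bonds and that the charge-separated ylide would be consumed. It reasoned that the ring double bond would stay conjugated with the thiophene.

Before any number I pin down the convention: the level is ωB97M-V/def2-TZVP//B3LYP-D3(BJ)/def2-SVP in the gas phase, the energies are given in electronic energy and a barrier is counted from the separated molecules, unless something else is named. For this saddle point the calculation arrives at a barrier that comes to 8.2 kcal/mol in electronic energy above the separated molecules at ωB97M-V/def2-TZVP//B3LYP-D3(BJ)/def2-SVP in the gas phase. As for the height, the blind forecast of 8.0 kcal/mol for the barrier in electronic energy above the separated molecules at ωB97M-V/def2-TZVP//B3LYP-D3(BJ)/def2-SVP in the gas phase came out 0.2 kcal/mol too low, which counts as a hit.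

Now through the kinds of energy, one at a time. Zero-point energy is the vibrational energy a molecule keeps even in its lowest vibrational state. With that term the same saddle point has a barrier that comes to 8.7 kcal/mol in electronic energy with zero-point energy above the separated molecules at ωB97M-V/def2-TZVP//B3LYP-D3(BJ)/def2-SVP in the gas phase. Enthalpy gives a barrier that comes to 8.6 kcal/mol in enthalpy above the separated molecules at ωB97M-V/def2-TZVP//B3LYP-D3(BJ)/def2-SVP in the gas phase. The step to free energy brings a barrier that comes to 19.3 kcal/mol in free energy (harmonic, 1 atm) above the separated molecules at ωB97M-V/def2-TZVP//B3LYP-D3(BJ)/def2-SVP in the gas phase. Handling the low modes separately gives a barrier that comes to 20.8 kcal/mol in free energy (low modes after Grimme, 1 atm) above the separated molecules at ωB97M-V/def2-TZVP//B3LYP-D3(BJ)/def2-SVP in the gas phase. The standard state is the last switch, and the harmonic treatment then has a barrier that comes to 17.4 kcal/mol in free energy (harmonic, 1 M) above the separated molecules at ωB97M-V/def2-TZVP//B3LYP-D3(BJ)/def2-SVP in the gas phase. The low-mode treatment has a barrier that comes to 18.9 kcal/mol in free energy (low modes after Grimme, 1 M) above the separated molecules at ωB97M-V/def2-TZVP//B3LYP-D3(BJ)/def2-SVP in the gas phase.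

Next I keep the structures and swap the method. With the saddle point and the minima on both sides kept as optimised at B3LYP-D3(BJ)/def2-SVP, the barrier in electronic energy above the separated molecules in the gas phase comes to 4.7 kcal/mol at B3LYP-D3(BJ)/def2-SVP, 9.5 kcal/mol at B3LYP/6-31G(d), 5.1 kcal/mol at PBE0-D3(BJ)/def2-TZVP, 7.0 kcal/mol at ωB97X-D/def2-SVP and 8.2 kcal/mol at ωB97M-V/def2-TZVP. Worth keeping for later: in electronic energy in the gas phase, the change from B3LYP-D3(BJ)/def2-SVP to B3LYP/6-31G(d)//B3LYP-D3(BJ)/def2-SVP raises the barrier, counted from the separated molecules, by 4.8 kcal/mol. Likewise, in electronic energy in the gas phase, the change from B3LYP-D3(BJ)/def2-SVP to ωB97X-D/def2-SVP//B3LYP-D3(BJ)/def2-SVP raises the barrier, counted from the separated molecules, by 2.3 kcal/mol. And in electronic energy in the gas phase, the change from B3LYP-D3(BJ)/def2-SVP to PBE0-D3(BJ)/def2-TZVP//B3LYP-D3(BJ)/def2-SVP moves the barrier, counted from the separated molecules, by 0.4 kcal/mol: the two values count as about the same.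

Last, where the step leads. The path has a -94.8 kcal/mol reaction energy in electronic energy between the minima at the two ends of the path at ωB97M-V/def2-TZVP//B3LYP-D3(BJ)/def2-SVP in the gas phase. Its two ends also show a -90.6 kcal/mol reaction energy in electronic energy between the minima at the two ends of the path at B3LYP-D3(BJ)/def2-SVP in the gas phase. The separated molecules have a -98.8 kcal/mol reaction energy in electronic energy between the separate, relaxed molecules of the two sides at ωB97M-V/def2-TZVP//B3LYP-D3(BJ)/def2-SVP in the gas phase. The blind forecast of -68.0 kcal/mol for the reaction energy in electronic energy between the separate, relaxed molecules of the two sides at ωB97M-V/def2-TZVP//B3LYP-D3(BJ)/def2-SVP in the gas phase came out 30.8 kcal/mol too high.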